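The piperidine ring with its gem-dimethyl carbon, the secondary amine on its side chain and the quinoline at the end of that chain stand as they are on both sides of the step: `[CoH:3]<-1(<-[C-]#[O+])(<-[P:2](C)(c2ccccc2)C)(<-[C-]#[O+])<-[CH2:4]=[CH:1]1CN1CC[C@@H](C(C)(C)C1)CNCc1ccc2c(n1)cccc2>>[Co:3](<-[P:2](C)(C)c1ccccc1)(<-[C-]#[O+])(<-[C-]#[O+])[C@H:1](CN1CC(C)(C)[C@H](CC1)CNCc1ccc2c(n1)cccc2)[CH3:4]`. The drawing shows an insertion of an alkene into a cobalt-hydrogen bond that gives the branched alkyl. In the starting drawing, Co3 holds the alkene side-on through C1 and C4 and also carries the hydride H3. C4 is the terminal methylene of that alkene, and C1 bears the methylene group that leads to the piperidine nitrogen. The neural network potential OrbMol v2 supplied both geometries and energies; OrbMol v2 was fitted to ωB97M-V/def2-TZVPD, and a small network trained at that level on similar steps corrected energies and geometries alike. The ligands on Co3 at the start include dimethylphenylphosphine and two carbon monoxide ligands. In the final drawing, C1 is bonded to Co3 through a sigma bond and also carries that same methylene group, while C4 has become a methyl group. The moving part is the unit of Co3, H3, C4 and C1. C4-H3 forms while Co3-H3 and Co3-C4 turn into an agostic contact.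

The drawing leaves several matters open. How does the alkene sit against the bond it enters? The alkene starts lined up with the bond from Co3 to H3. Where does the phosphine stand relative to the hydride? On Co3, P2 starts opposite H3, and at the end it stands beside H3. Does the new methyl group keep any hold on the metal? At the end H3 and C4 are held by Co3 in an agostic contact, which the drawing omits. Which arrangements around the metal are at issue? One arrangement of the ligands was computed. What spin does the complex carry? All three points were treated as singlets. Do the amine or the quinoline offer a rival site? No other reactive group of the molecule was examined.

The hydrogen comes first. Co3-H3 is 1.47 Å in the reactant form, 1.49 Å in the transition state and 1.76 Å in the product form. C4-H3 is 1.64 Å at the saddle point and 1.16 Å in the product form. The carbon framework follows. In the reactant form Co3-C4 is 2.22 Å, at the transition state 2.13 Å, in the product form 2.21 Å, and at the saddle point Co3-C1 is 2.09 Å, in the product form 1.95 Å. C1-C4 is 1.40 Å at the transition state, against 1.36 Å in the reactant form and 1.50 Å in the product form. The angles complete the picture of the moving part. The angle C1-Co3-H3 is 88° at the saddle, and at the transition state the angle Co3-H3-C4 comes to 86°.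

The energies come last. Values are gas-phase electronic energy, measured from the starting form. From that zero the insertion crosses a 2.3 kcal/mol barrier. The path started from one starting conformer. Counted from the start, the final form is 4.3 kcal/mol lower. The product form then faces an activation barrier of 6.6 kcal/mol for the way back. One barrier of the step, forward or back, is near the method's error. Zero-point energy is left out of the electronic energies, and a hydrogen moves in this step. The drawing fixed which carbon ends on cobalt, and the calculation did not choose it.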